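Start with the bonds to make and break, named by their atom labels, in this reaction: `CC(=O)OC[C:6]([C-:8](C#N)[N+:1](C1CC1)=[CH2:3])=[O:5]>>CC(=O)OC[C:6]1=[C:8](C#N)[N:1](C2CC2)[CH2:3][O:5]1`.

The step drawn here, read from left to right, is a ring closure of an acyl azomethine ylide to a 4-oxazoline.

The left side is one open-chain molecule apart from its cyclopropyl ring, `[CH2:3]=[N+:1]([C-:8](C#N)[C:6](=[O:5])COC(C)=O)C1CC1`, drawn with a plus charge on N1 and a minus charge on C8. The right side is also one molecule, `CC(=O)OC[C:6]1=[C:8](C#N)[N:1](C2CC2)[CH2:3][O:5]1`, and it holds a new five-membered ring of three carbons, one nitrogen and one oxygen. The one new bond is C3-O5, which joins the methylene carbon of the left side to the ketone oxygen. No atom leaves, and no pair of bonded atoms comes apart. What goes instead is double-bond character in two places: N1-C3 drops to a single bond, and C6-O5 drops to a single bond. C8-C6 rises to a double bond, the one double bond of the new ring. The plus and minus charges of the left side are gone on the right, where the drawing carries no formal charge at all. C3 is a methylene carbon with two hydrogens on both sides. The cyano group sits on C8, the cyclopropyl group on N1. C6 carries the acetoxymethyl group.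

Throughout this class one molecule becomes another; a reaction energy here is the product side's energy less the reactant side's, taken between the reactant and the product, each at its lowest located minimum; everything here is at B3LYP-D3(BJ)/def2-SVP in the gas phase, the geometries and harmonic frequencies too; each species counts as an ideal gas at 1 atm, 298.15 K; what is called the entropy term is minus the temperature times the change of entropy: plus where entropy is lost, minus where it is gained. The electronic reaction energy of this step, -5.4 kcal/mol, becomes -3.8 kcal/mol in free energy: the correction amounts to +1.6 kcal/mol. By itself the entropy term is +0.8 kcal/mol: no molecule is gained or lost, so almost none of the free motion becomes vibration, or vibration free motion; zero-point energy and thermal enthalpy make up the other +0.8 kcal/mol of the correction. Class aside, over 17,607 computed steps in which one molecule becomes another, none larger than 26 non-hydrogen atoms, the middle one of the corrections is +0.1 kcal/mol; four in five stay between -1.6 kcal/mol and +3.1 kcal/mol; so the rule by the count of molecules reads, for a step of no known class: its electronic reaction energy unchanged, with 3.0 kcal/mol as the margin. Counting this class alone, 55 steps give a median correction of +1.3 kcal/mol, four in five between +0.8 kcal/mol and +1.8 kcal/mol; this step lies inside that range. The reaction energy in free energy of a further step of this class is estimated as its electronic reaction energy plus 1.3 kcal/mol, the margin being 0.5 kcal/mol, which is that range's greatest distance from the median and holds at least four in five of the counted corrections; the margins told here describe the correction's spread, not the reaction energy's accuracy. Here the rule by the count of molecules leaves -5.4 kcal/mol as it stands, and the calculation gives -3.8 kcal/mol: a gap of 1.6 kcal/mol, inside that rule's margin of 3.0 kcal/mol. The class's rule yields -5.4 kcal/mol plus 1.3 kcal/mol, that is -4.1 kcal/mol, and leaves 0.3 kcal/mol to the computed -3.8 kcal/mol: inside the class's margin of 0.5 kcal/mol; of the two the class's rule lands nearer.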